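What could a forecaster see here, and what not? It saw the drawn molecules and the bonds that change: `COC(=O)[C:6]1=[CH:3][CH:5]=[CH:8]C1.c1coc([CH:4]=[O:7])n1>>COC(=O)[C@@:6]12C[C@@H:8]([CH:5]=[CH:3]1)[O:7][C@@H:4]2c1ncco1`. The numbers of the calculation lay out of its sight, and the drawing was all it had. As drawn, from left to right, this step is a hetero-Diels-Alder reaction of a diene with a heterodienophile. Partner A is `COC(=O)[C:6]1=[CH:3][CH:5]=[CH:8]C1`, which bears C3, C5, C6 and C8, and partner B is `[O:7]=[CH:4]c1ncco1`, which bears C4 and O7.

What does the drawing settle? C6 carries the ester group and stands in a five-membered ring with C3, C5 and C8. C4 is the aldehyde carbon on the oxazole ring, and O7 is its oxygen. Two bonds form, C6-C4 and C8-O7. C3-C5 rises to a double bond, while C6-C3, C5-C8 and C4-O7 each drop to a single bond.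

What would the climb cost? The forecaster judged that the ester group on C6 would draw density from the diene and that the aldehyde carbonyl would be electron-poor. It reasoned that neither partner would be a strong donor and that the orbital gap would be fairly wide. The forecaster expected poor overlap between the short, polar carbon-oxygen double bond and a carbon diene. The forecaster argued that forming a quaternary centre at C6 would add cost. It expected the entropy of bringing two molecules together to add further cost. The forecaster inferred a barrier from these costs.

And the geometry? The forecaster reasoned that the carbonyl carbon would be the electrophilic site. It expected C6-C4 to be the more developed bond and C8-O7 the longer one, since the carbonyl lone pair should engage late. The forecaster pictured both bonds as under way and short of their final lengths, and it concluded that the transition state would be central.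

Any energy needs its convention stated: the setting, unless another is named: free energy (low modes after Grimme, 1 atm), ωB97M-V/def2-TZVP//B3LYP-D3(BJ)/def2-SVP, the gas phase, with a barrier measured from the separated molecules. The opening answer is in electronic energy, a 14.2 kcal/mol barrier at B3LYP-D3(BJ)/def2-SVP in the gas phase, in electronic energy, above the separated molecules. Where does that energy go? The 26.5 kcal/mol of electronic energy to distort partner A, the 12.9 kcal/mol of electronic energy to distort partner B and the electronic interaction energy of -25.2 kcal/mol between them add up to the barrier of 14.2 kcal/mol in electronic energy above the separated molecules at B3LYP-D3(BJ)/def2-SVP in the gas phase. The electronic distortion energy of partner B at B3LYP-D3(BJ)/def2-SVP in the gas phase, 12.9 kcal/mol, is smaller than that of partner A, 26.5 kcal/mol. The step as a whole comes to an 8.9 kcal/mol reaction energy at ωB97M-V/def2-TZVP//B3LYP-D3(BJ)/def2-SVP in the gas phase, in free energy (low modes after Grimme, 1 atm), between the separate, relaxed molecules of the two sides. How high is the free-energy pass? The computed answer is a 33.7 kcal/mol barrier at ωB97M-V/def2-TZVP//B3LYP-D3(BJ)/def2-SVP in the gas phase, in free energy (low modes after Grimme, 1 atm), above the separated molecules. The blind forecast of 30.0 kcal/mol for the barrier in free energy (low modes after Grimme, 1 atm) above the separated molecules at ωB97M-V/def2-TZVP//B3LYP-D3(BJ)/def2-SVP in the gas phase proved 3.7 kcal/mol too low.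

What lies between the two ends? The path runs in one stage, through a saddle point with a single imaginary frequency of 528i cm-1. At that saddle point the optimised structure has C6-C4 at 2.11 Å at the transition state. The forecast of 2.15 Å for C6-C4 proved 0.04 Å too long, which counts as a hit. The contact at the oxygen shows C8-O7 at 1.86 Å. The forecast of 2.30 Å for C8-O7 proved 0.44 Å too long. For scale, the path ends with C6-C4 at 1.60 Å at the product end of the path and C8-O7 at 1.46 Å.

Lengths alone leave the bonding open. For the bonding itself, bond orders are Wiberg bond orders in the IAO basis and charges are IAO charges, at B3LYP-D3(BJ)/def2-SVP. Has charge moved between the molecules? Partner A has given up 0.22 e of charge at the transition state, and partner B has taken up 0.22 e of charge at the transition state. Along the chain of the diene the calculation has a bond order of 1.55 for C3-C5 at the transition state, a bond order of 1.26 for C6-C3 and a bond order of 1.27 for C5-C8. The aldehyde keeps a bond order of 1.33 for C4-O7. What of the new bonds? The bond order of C6-C4 at the transition state, 0.43, and that of C8-O7, 0.48, are about the same. C6-C4 has covered 48% of the way to its product bond order at the transition state, and C8-O7 has covered 53% of the way to its product bond order. The two forming bonds have made 50% of their change in bond order on average, and the structure has a synchronicity of 0.95 at the transition state. The blind forecast that the transition state would be central holds: this is a central transition state.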